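`Clc1cccc(-c2cc[c:4]([N+:7]#[C-:2])cc2)c1`

Look at the two bonds on the board: C4-C2 has to form and C4-N7 has to break, and the whole step reads `Clc1cccc(-c2cc[c:4]([N+:7]#[C-:2])cc2)c1>>Clc1cccc(-c2cc[c:4]([C:2]#[N:7])cc2)c1`. As drawn, from left to right, this step is a rearrangement of an isocyanide to a nitrile.

What do you see in those structures? C4 is a carbon of a six-membered ring, and opposite it on that ring sits a second six-membered ring with a chlorine on it. On the left, C4 is bonded to N7, which carries a formal positive charge, and N7 is joined by a triple bond to the end atom C2, which carries a formal negative charge. On the right, C4 is bonded to C2, C2 is joined by a triple bond to N7, and the formal charges are gone. So N7 and C2 stay joined to each other from one side to the other, and the pair ends up attached to the ring by its other end. Which atom should you watch? C4 is the one atom that sits in both changing bonds, so keep your eye there. The ring with the chlorine has no bond among those that change.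

Now take some questions along with you. How high is the barrier between the two ends? Where on the path does the transition state lie? How many stages does the path have? And how far has each bond come as you walk along? Leave all of them open for the moment, because the calculation will take them one at a time.

Two conventions come in at this point. The level is B3LYP-D3(BJ)/def2-SVP in the gas phase and the energies are given in electronic energy, unless something else is named; a barrier is counted from the minimum at the reactant end of the path. By bond order is meant the Wiberg bond order in the IAO basis, by charge the IAO charge.

Walk along the path now with your eye on C4 and its two partners, C2 and N7. 50% into the stretch of the path in which the bonds change, the electronic energy at B3LYP-D3(BJ)/def2-SVP in the gas phase stands at 40.2 kcal/mol above the minimum at the reactant end of the path; C4-C2 is 1.73 Å long (bond order 0.52), C4-N7 is 1.64 Å long (0.63).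

Where is the transition state, then? The transition state lies at 63% of the stretch of the path in which the bonds change. Judged by how far the bond changes have come, the transition state is late.

And how high is that point? The climb comes out as a 42.0 kcal/mol barrier in electronic energy above the minimum at the reactant end of the path at B3LYP-D3(BJ)/def2-SVP in the gas phase. Beside it stands a 37.2 kcal/mol barrier in electronic energy above the minimum at the reactant end of the path at ωB97M-V/def2-TZVP//B3LYP-D3(BJ)/def2-SVP in the gas phase.

What about the shape of the whole path? The path has a single stage.

Now take each bond separately, and ask where along the stretch it reaches its midpoint. C4-C2 reaches half of its change at 53% of the stretch of the path in which the bonds change, and C4-N7 reaches half of its change at 57% of that stretch.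

Go on along the path, past the transition state, and read the two distances at C4 again, each with its bond order. 74% into the stretch of the path in which the bonds change, the electronic energy at B3LYP-D3(BJ)/def2-SVP in the gas phase stands at 40.1 kcal/mol above the minimum at the reactant end of the path; C4-C2 is 1.58 Å long (bond order 0.82), C4-N7 is 1.93 Å long (0.28). At 74% of that stretch the path is not yet at its end: the energy there lies 59.4 kcal/mol above the minimum at the product end of the path. The calculation finds a reaction energy of -19.3 kcal/mol in electronic energy between the minima at the two ends of the path at B3LYP-D3(BJ)/def2-SVP in the gas phase.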